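`CC[C:3](C)(C)[C:8](=O)[N:5]=[N+:4]=[N-:7]>>CC[C:3](C)(C)[N:5]=[C:8]=O.[N:4]#[N:7]`

`C[C:3](C)(Cl)[C:8](=O)[N:5]=[N+:4]=[N-:7]>>C[C:3](C)(Cl)[N:5]=[C:8]=O.[N:4]#[N:7]`

The pair shown is made of two reactions of a single class: from left to right as drawn, a Curtius rearrangement each time.

The single change between the two structures is the group on C3: the ethyl member has an ethyl group there, the chloro member a chlorine atom. In each member the left-hand side is one molecule, an acyl azide, in which C3 is bonded to the carbonyl carbon C8, and C8 to the azide chain N5, N4, N7. The right-hand side holds two molecules: an isocyanate, in which C3 is bonded to N5 and N5 to C8, and dinitrogen, made up of N4 and N7. In both members the right-hand side has a bond that the left-hand side lacks, C3-N5. Gone from it are two bonds, C3-C8 and N5-N4. C8-N5 is a single bond on the left-hand side and a double bond on the right-hand side; N4-N7 is a double bond on the left-hand side and a triple bond on the right-hand side. The changed group sits on C3 itself, an atom whose bonds change, the ethyl group through its methylene carbon and the chlorine atom directly. On the left-hand side it shares C3 with the bond to C8, on the right-hand side with the bond to N5.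

The four reaction energies are computed at B3LYP-D3(BJ)/def2-SVP for the gas phase; lower means further towards the negative; at 1.0 kcal/mol or less apart, two reaction energies are too close to call; neither kind of energy has structures of its own: structures and harmonic frequencies are those of B3LYP-D3(BJ)/def2-SVP; one definition serves both members: right-hand side less left-hand side, taken between the separate, relaxed molecules of the two sides; in the free energies the temperature is 298.15 K and each molecule is an ideal gas at 1 atm; two product molecules have more free motion than the one reactant had, and only the free energy counts that gain of entropy.

The reaction energies in electronic energy are -45.9 kcal/mol (the ethyl member) and -47.1 kcal/mol (the chloro member): a difference of 1.2 kcal/mol, and the chloro member lies lower.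

In free energy the reaction energy of the ethyl member is -58.8 kcal/mol and that of the chloro member -60.4 kcal/mol; the chloro member's reaction energy is the lower of the two, by 1.6 kcal/mol.

On paper, the chloro member's reaction forwards and the ethyl member's backwards add up to an exchange, whose energy is the chloro member's reaction energy less the ethyl member's.

From electronic energy to free energy, -12.9 kcal/mol is the shift of the ethyl member's reaction energy and -13.3 kcal/mol that of the chloro member's; that takes the difference from -1.2 kcal/mol to -1.6 kcal/mol: a change of 0.4 kcal/mol.

The count for this class covers 297 pairs built from 203 reactions: the median sizes are 12.7 kcal/mol for the shift of a reaction energy and 0.4 kcal/mol for the change of a difference; in eight pairs out of ten the change stays at 0.8 kcal/mol or less; for the 148 pairs that can be ranked in electronic energy, the ranking in free energy is the same in 126, reversed in none and too close to call in 22; this pair is part of that count.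

On a further pair from this class, take the difference as it stands in electronic energy and use that value in free energy: eight pairs out of ten stay within 0.8 kcal/mol; in 126 of the 148 ranked pairs the lower member stays the same; one reaction energy alone shifts by 12.7 kcal/mol in the median, at least double the 0.4 kcal/mol of a difference; what is measured is the change of the kind of energy, not the error of the harmonic treatment.

In this pair the difference changes by 0.4 kcal/mol, within the rule's 0.8 kcal/mol; and the chloro member keeps the lower reaction energy from electronic energy to free energy.

How often such an estimate holds was counted on some computed cases of the class; for further cases it may hold less often.

On the same geometries the more reliable ωB97M-V/def2-TZVP gives electronic reaction energies of -55.2 kcal/mol for the ethyl member and -56.5 kcal/mol for the chloro member.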